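`C/[C:1](O)=[CH:4]\[CH:2](N)[NH:3]C`

In the starting molecule C1 carries a methyl group and a hydroxyl group and stands in a double bond to C4, a carbon with one hydrogen; the next carbon along the chain, C2, carries one hydrogen, an amino group and the nitrogen N3, and N3 in turn bears one hydrogen and a methyl group. As drawn, the reaction is `C/[C:1](O)=[CH:4]\[CH:2](N)[NH:3]C>>C[C:1](O)(/[CH:4]=[CH:2]/N)[NH:3]C`. The bonds that change in this step: a carbon-nitrogen bond forms, a carbon-nitrogen bond breaks, a carbon-carbon single bond becomes a double bond and a carbon-carbon double bond becomes a single bond; the members of its class, steps that start from one molecule, drawn from two public data sets and recomputed here, share this pattern. The sorting looks at the changing bonds and at which of them share an atom, at nothing beyond in the molecule; the members hold up to 9 non-hydrogen atoms.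

The reactant is an enol, with its hydroxyl group directly on the double bond at C1. The other end of that double bond, C4, is joined to C2, a carbon bonded to two nitrogens. Between reactant and product, N3 exchanges one carbon partner for another. The new bond N3-C1 forms and C2-N3 breaks in the same step. C1-C4 drops to a single bond and C2-C4 rises to a double bond. At the saddle point the reacting atoms C1, C4, C2 and N3 form a ring of four atoms. In the product, C1 now bears the hydroxyl oxygen and N3 on one carbon, and the amino group on C2 stands directly on the new double bond, which marks the product as an enamine.

Measured from the minimum at the reactant end of the path, the two barriers share one level, B3LYP-D3(BJ)/def2-SVP in the gas phase, which also gave geometries and harmonic frequencies; in this class one molecule passes through the saddle point. To the electronic barrier is added the change in zero-point energy, the energy that a molecule's vibrations keep even at absolute zero. A correction of -3.0 kcal/mol leads from this step's barrier of 56.1 kcal/mol in electronic energy to 53.1 kcal/mol with zero-point energy. Over 165 counted steps of the class: a median correction of -1.8 kcal/mol, -2.9 kcal/mol to -1.1 kcal/mol for four in five; this step's correction lies under that range. Taking 1.8 kcal/mol off the electronic barrier of each of these steps gave the one with zero-point energy to within 1.1 kcal/mol in at least four cases in five: the margin to keep. The rule's answer for this step is 54.3 kcal/mol, the calculated barrier 53.1 kcal/mol; they part by 1.2 kcal/mol: outside the margin.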